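`N#C[C:4]#[N+:1][CH-:9][C:5]1=[C:7]([CH3:2])CCC1>>N#C/[CH:4]=[N:1]/[CH:9]=[C:5]1/CCC[C:7]1=[CH2:2]`

`CCC[C:4]#[N+:1][CH-:9][C:5]1=[C:7]([CH3:2])CCC1>>CCC/[CH:4]=[N:1]/[CH:9]=[C:5]1/CCC[C:7]1=[CH2:2]`

One class holds both reactions shown: taken from left to right as drawn, either one is a [1,6] shift of hydrogen from a methyl group, cis to the dipole on the far carbon of the vinyl group, to the nitrile carbon of a C-vinyl nitrile ylide, giving a 2-azatriene.

The cyano member and the propyl member share one frame: a five-membered carbon ring in which C5 and C7 are the two alkene carbons. On the left-hand side of each, C7 carries the methyl carbon C2, which holds H2 among its hydrogens. C5 carries C9, a carbon with one hydrogen and a formal negative charge, and C9 is bonded to N1, which has a formal positive charge and a triple bond to C4. On the right-hand side of each, the charges are gone and the molecule is neutral. The former H2 now stands on C4: H2-C4 forms and H2-C2 breaks. C2-C7 rises to a double bond, so C2 is a methylene end on the ring. C5-C9 rises to a double bond as well, and C7-C5 drops to a single bond. The one group that is changed stands on C4: a cyano group in the cyano member, a propyl group in the propyl member. On the left-hand side it sits on C4, an atom whose bonds change, at the end of the triple bond. On the right-hand side it sits on the same atom, which now bears H2 and a double bond to N1.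

For both members the reaction energy is taken between the reactant and the product, each at its lowest located minimum, right-hand side less left-hand side; lower means further towards the negative; at 1.0 kcal/mol or less apart, two reaction energies are too close to call; only the kind of energy changes; level and medium stay B3LYP-D3(BJ)/def2-SVP and the gas phase; the four numbers rest on the structures optimised at B3LYP-D3(BJ)/def2-SVP, on which the harmonic frequencies are computed at the same level; in the free energies the temperature is 298.15 K and each molecule is an ideal gas at 1 atm.

In electronic energy the reaction energy of the cyano member is -17.8 kcal/mol and that of the propyl member -20.0 kcal/mol; the propyl member's reaction energy is the lower of the two, by 2.2 kcal/mol.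

The cyano member has a reaction energy of -16.4 kcal/mol in free energy, the propyl member one of -18.2 kcal/mol: the propyl member is lower in reaction energy by 1.8 kcal/mol.

The difference, the propyl member's reaction energy less the cyano member's, is what a formal exchange would cost or give: the propyl member's reaction forwards together with the cyano member's backwards.

Between electronic energy and free energy the shifts in reaction energy are +1.4 kcal/mol for the cyano member, +1.8 kcal/mol for the propyl member; that takes the difference from -2.2 kcal/mol to -1.8 kcal/mol: a change of 0.4 kcal/mol.

For 123 counted pairs from 113 reactions of the class, the median sizes are 2.1 kcal/mol for the shift of a reaction energy and 0.5 kcal/mol for the change of a difference; in eight pairs out of ten the change stays at 1.0 kcal/mol or less; a lower member can be named in electronic energy in 88 pairs: in free energy the same member is lower in 78, the other in none, and the call is too close in 10; this pair is one of the pairs counted for the class.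

If a pair is a new one of this class, estimate the difference in free energy by the one in electronic energy; eight times out of ten the two lie within 1.0 kcal/mol; the ranking is kept in 78 of 88 ranked pairs; for a single reaction energy the median shift is 2.1 kcal/mol: at least twice a difference's 0.5 kcal/mol; whether the harmonic treatment is right in itself, these counts do not say.

Held against that rule, this pair's difference changes by 0.4 kcal/mol, within the rule's 1.0 kcal/mol; and the propyl member keeps the lower reaction energy from electronic energy to free energy.

How often such an estimate holds was counted on some computed cases of the class; for further cases it may hold less often.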